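Let us write out what is on the board and read it group by group: `[CH3:6][OH:4].C/[N:1]=[CH:8]/C1OCCO1>>[CH2:6]=[O:4].C[NH:1][CH2:8]C1OCCO1`. On the imine side N1 carries a methyl group, and C8 carries a dioxolane ring and one hydrogen. On the alcohol side C6 carries O4, and O4 carries H4.

As drawn, from left to right, this step is an uncatalysed transfer of two hydrogens from an alcohol to an imine.

Two hydrogens have to move: H6 leaves C6 for C8, and H4 leaves O4 for N1. H6-C6 and O4-H4 break, and H6-C8 and H4-N1 form. C6-O4 rises to a double bond, and C8-N1 drops to a single bond.

The forecaster pictured both transfers passing through one cyclic arrangement of O4, H4, N1, C8, H6 and C6. It reasoned that no surrounding medium would stabilise separated ionic fragments, and it expected a single stage. The forecaster argued that a basic N1 and an acidic H4 should put the change at H4-N1 ahead. The forecaster judged that dehydrogenating the alcohol should cost about what saturating the imine gains. A transition state near the middle of the path would follow from that. The forecaster thought methanol a weak hydride donor and expected the transfer of H6 to be the demanding part of the climb.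

Before we walk the path, two conventions go on the board. The level is B3LYP-D3(BJ)/def2-SVP in the gas phase and the energies are given in electronic energy, unless something else is named; a barrier is counted from the complex of the two partners. For the bonds, by bond order is meant the Wiberg bond order in the IAO basis.

We keep our eyes on H6-C8, H4-N1, H6-C6 and O4-H4. At 7% of the stretch of the path in which the bonds change the electronic energy at B3LYP-D3(BJ)/def2-SVP in the gas phase is 17.0 kcal/mol above the complex of the two partners, with H6-C8 at 1.84 Å (bond order 0.07), H4-N1 at 1.59 Å (0.16), H6-C6 at 1.12 Å (0.88), O4-H4 at 0.99 Å (0.72).

Where does the transition state lie? The transition state comes at 43% of the stretch of the path in which the bonds change. The blind forecast that the transition state would be central holds: judged by how far the bond changes have come, the transition state is central.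

The climb to it comes out as a barrier of 32.1 kcal/mol in electronic energy above the complex of the two partners at B3LYP-D3(BJ)/def2-SVP in the gas phase. Beside it we write a barrier of 38.5 kcal/mol in electronic energy above the complex of the two partners at ωB97M-V/def2-TZVP//B3LYP-D3(BJ)/def2-SVP in the gas phase. On the height itself, the blind forecast of 37.0 kcal/mol for the barrier in electronic energy above the complex of the two partners at B3LYP-D3(BJ)/def2-SVP in the gas phase was 4.9 kcal/mol too high.

How many stages does the path run through? The blind forecast that the path would run in one stage holds: the path has a single stage.

Now H4-N1 and O4-H4. H4-N1 is half changed at 39% of the stretch of the path in which the bonds change, and O4-H4 is half changed at 38% of that stretch. The blind forecast that H4-N1 would change before O4-H4 along the path stays open: the calculation does not settle it.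

Now we read H6-C6 and O4-H4 once more. At 98% of the stretch of the path in which the bonds change the electronic energy at B3LYP-D3(BJ)/def2-SVP in the gas phase is 10.5 kcal/mol above the complex of the two partners, with H6-C8 at 1.13 Å (bond order 0.85), H4-N1 at 1.02 Å (0.85), H6-C6 at 1.90 Å (0.07), O4-H4 at 1.78 Å (0.06). At 98% of that stretch the path is not yet at its end: the energy there lies 9.4 kcal/mol above the minimum at the product end of the path. The calculation finds a reaction energy in electronic energy between the minima at the two ends of the path at B3LYP-D3(BJ)/def2-SVP in the gas phase that comes to 1.1 kcal/mol.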